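At the reactant end of the path, before any bond has started to change, the whole step stands drawn as `C[Si](C)(C)Cc1cc[c:1]([N+:6]#[C-:4])cc1>>C[Si](C)(C)Cc1cc[c:1]([C:4]#[N:6])cc1`.

As drawn, from left to right, this step is a rearrangement of an isocyanide to a nitrile.

What is the molecule at this end? It is a benzene ring with two groups on opposite ring positions. One is the isocyano group, attached to the ring through its nitrogen. C1 is the ring carbon that carries it, N6 is bonded to C1, and C4 is the terminal carbon, bonded to N6 alone. As drawn, a triple bond joins the two atoms of the group, N6 bears a formal positive charge and C4 a formal negative charge. The other group is a trimethylsilylmethyl group: a methylene carbon on the ring, and on that carbon a silicon atom with three methyl groups.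

What stands at the other end? The product has the same benzene ring and the same trimethylsilylmethyl group. Its cyano group is attached to the ring through carbon: C1 is bonded to C4, C4 is bonded to N6, and N6 is now the terminal atom. A triple bond again joins the two atoms of the group, and the structure carries no formal charges. Both ends hold the same atoms, so one molecule goes over into an isomer of itself.

Which bonds change? There are two, and both end at C1. C1-C4 forms, a new bond from the ring carbon to the carbon of the group. C1-N6 breaks. The triple bond inside the group is drawn in both structures. The two atoms of the group trade places: C4 goes from the terminal position to the position on the ring, and N6 goes from the position on the ring to the terminal one.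

What does the step bear at the reacting atoms? C4 and N6 carry nothing beyond each other and C1. C1 has two ring carbons as its neighbours in both structures, and each of these bears a hydrogen. The one substituent on the ring besides the reacting group is the trimethylsilylmethyl group, and it stands opposite C1, with its silicon attached to the methylene carbon.

How far a bond has come means the share that it has made of its change in Wiberg bond order between the path's two ends; energies are electronic, at B3LYP-D3(BJ)/def2-SVP, in the gas phase, counted from the minimum at the reactant end of the path. The barrier comes to 41.8 kcal/mol, the reaction energy to -19.7 kcal/mol. The saddle point in numbers: C1-C4 1.63 Å (bond order 0.71) and C1-N6 1.80 Å (bond order 0.43).

At the saddle point the two forming and breaking bonds have come 62% of their way on the mean; its class, 195 steps computed alike, has a median of 61%, with eight of ten from 53% to 62%: this step lies at the upper edge of that span, within a point of its end. Three classes computed alike, in the order of their median reaction energies, each with that median and with the median of how far the bonds have come at its saddle points: a 1,3-dipolar cycloaddition of an azomethine ylide to an alkene, 258 steps: -43.0 kcal/mol, 27%; this step's class, 195 steps: -19.3 kcal/mol, 61%; a four-electron ring opening of a 1-azetine, 284 steps: -6.2 kcal/mol, 46%. Within 8 points of the median of this step's class: there lie eight of ten or more of its steps, and so much a next step of the class has to allow for.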